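The phenyl member is drawn as `c1ccc([C+]([CH:3]=[CH2:5])[CH:9]=[CH2:1])cc1>>c1ccc(C2=[CH:9][CH2:1][CH2:5][CH+:3]2)cc1`, and the tert-butyl member as `CC(C)(C)[C+]([CH:3]=[CH2:5])[CH:9]=[CH2:1]>>CC(C)(C)C1=[CH:9][CH2:1][CH2:5][CH+:3]1`.

One class holds both reactions shown: taken from left to right as drawn, either one is a 4 pi electrocyclic ring closure of a pentadienyl cation.

Both members share one carbon skeleton and one set of labelled atoms, and C1, C3, C5 and C9 take the same part in each. On the left-hand side of each stands an open-chain cation: a central carbon carries the formal positive charge and two vinyl arms. One arm runs from C3 to its end C5, and the other runs from C9 to its end C1. On the right-hand side stands a cyclic cation. Its carbon ring has five members. The bond that the right-hand side has and the left-hand side lacks is C1-C5, which joins the two vinyl ends and closes the ring. C3-C5 drops to a single bond, and C9-C1 drops to a single bond. The central carbon has a double bond to C9 on the right-hand side, and the formal positive charge stands on C3 there. The one group that is changed is the substituent on the central carbon: phenyl in the phenyl member, tert-butyl in the tert-butyl member. On both sides it sits on that carbon, an atom whose bond to C9 changes. It stands next to C3 and C9, and further off from C1 and C5.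

Either member's reaction energy is a difference between the reactant and the product, each at its lowest located minimum: right-hand side less left-hand side; the reaction energies compared come from the single level B3LYP-D3(BJ)/def2-SVP, for the gas phase; lower means more negative or less positive, and a lower member is named only where the two differ by more than 1.0 kcal/mol; structures are not part of the comparison: reactants and products are those of B3LYP-D3(BJ)/def2-SVP, and so are the harmonic frequencies; the zero-point-corrected energy of a molecule is its electronic energy together with what its harmonic vibrations hold at absolute zero. In electronic energy the reaction energy of the phenyl member is -9.5 kcal/mol and that of the tert-butyl member -19.5 kcal/mol, so that the tert-butyl member lies 10.0 kcal/mol lower. The reaction energies in the zero-point-corrected energy are -9.3 kcal/mol (the phenyl member) and -18.9 kcal/mol (the tert-butyl member), so that the tert-butyl member lies 9.6 kcal/mol lower. Run the tert-butyl member's reaction forwards and the phenyl member's backwards, on paper: the energy of that exchange is the tert-butyl member's reaction energy less the phenyl member's. As the kind of energy changes, the phenyl member's reaction energy shifts by +0.2 kcal/mol, the tert-butyl member's by +0.6 kcal/mol; the difference between the two changes by 0.4 kcal/mol, from -10.0 kcal/mol to -9.6 kcal/mol. Within the class (46 counted pairs from 33 reactions), the median sizes are 0.6 kcal/mol for the shift of a reaction energy and 0.3 kcal/mol for the change of a difference; in eight pairs out of ten the change stays at 0.4 kcal/mol or less; of 44 pairs with a lower member in electronic energy, that member is still the lower in the zero-point-corrected energy in 44, the other one in none, and the call is too close in none; the pairs counted for the class include this pair. For a pair of the class that was not counted, take the difference in the zero-point-corrected energy to be its value in electronic energy: within 0.4 kcal/mol of that value eight times out of ten; of the 44 ranked pairs the ranking survives in 44; for a single reaction energy the median shift is 0.6 kcal/mol: at least twice a difference's 0.3 kcal/mol; the 0.4 kcal/mol reflects how the differences scatter, not how accurate the harmonic treatment is. This pair's own difference changes by 0.4 kcal/mol between the two settings, within the rule's 0.4 kcal/mol; in electronic energy as in the zero-point-corrected energy, the lower reaction energy belongs to the tert-butyl member.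

How often such an estimate holds was counted on some computed cases of the class; for further cases it may hold less often.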